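The groups at the reacting atoms can be read off `F/[CH:2]=[CH:7]/[CH:9]=[CH2:4].CC(C)[CH:1]=[O:8]>>CC(C)[C@@H:1]1[C@@H:2](F)[CH:7]=[CH:9][CH2:4][O:8]1`: fluorine sits on C2, one end of the diene, and an isopropyl group sits on C1, the carbonyl carbon of the aldehyde, while C4, the other end of the diene, is an unsubstituted methylene. As drawn, from left to right, this step is a hetero-Diels-Alder reaction of a diene with a heterodienophile. On the left stand two molecules. The first, `[CH2:4]=[CH:9]/[CH:7]=[CH:2]/F`, is an open chain of four carbons, C2, C7, C9 and C4, with the double bonds C2-C7 and C9-C4 joined through the single bond C7-C9; fluorine and C9 are drawn trans across C2-C7. The second, `CC(C)[CH:1]=[O:8]`, is an aldehyde whose carbonyl group is C1-O8. On the right stands one molecule, `CC(C)[C@H:1]1[O:8][CH2:4][CH:9]=[CH:7][C@@H:2]1F`, a six-membered ring of five carbons and one oxygen. Two bonds are new on the product side: C2-C1 forms between the fluorine-bearing carbon and the carbonyl carbon, and C4-O8 forms between the methylene end and the carbonyl oxygen. The carbonyl bond C1-O8 drops to a single bond. C2-C7 and C9-C4 each drop to a single bond, and C7-C9 rises to a double bond, the one double bond of the ring. C1 and C2 are neighbouring stereocentres in the product, each drawn with a defined configuration. Both levels are run on one set of geometries, from B3LYP-D3(BJ)/def2-SVP; the comparison is of electronic energies in the gas phase; reaction energies are differences between the separate, relaxed molecules of the two sides. From B3LYP-D3(BJ)/def2-SVP to B3LYP-D3(BJ)/def2-TZVP this step's reaction energy goes from -25.8 kcal/mol to -19.2 kcal/mol; the shift is +6.6 kcal/mol. In this class, with 648 steps counted, the same change of level shifts the reaction energy by +6.6 kcal/mol in the median, by +4.2 kcal/mol to +7.8 kcal/mol in eight of ten; among those counted, this step lies inside that span. As to a further step of the class, add 6.6 kcal/mol to the value at B3LYP-D3(BJ)/def2-SVP, and the result estimates that step's reaction energy at B3LYP-D3(BJ)/def2-TZVP, with a margin of 2.4 kcal/mol (how far that span reaches from its median); the margin tells how well the one level can stand in for the other in this class, not how accurate either is. On this step -25.8 kcal/mol plus 6.6 kcal/mol gives -19.2 kcal/mol, which is the value computed at B3LYP-D3(BJ)/def2-TZVP to the tenth. This step's reaction energy is better taken from ωB97M-V/def2-TZVP, which on the same geometries gives -27.3 kcal/mol.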